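`C/[N:1]=[N+:3](\C)[N-:5]C(=O)C(F)(F)F.COC[C:7]#[CH:6]>>COC[C:7]1=[CH:6][N:1](C)[N:3](C)[N:5]1C(=O)C(F)(F)F`

`C/[N:1]=[N+:3](\C)[N-:5]C(=O)C(F)(F)F.c1coc([C:7]#[CH:6])n1>>C[N:1]1[N:3](C)[N:5](C(=O)C(F)(F)F)[C:7](c2ncco2)=[CH:6]1`

The two reactions drawn here belong to one class: read from left to right, each is a 1,3-dipolar cycloaddition of an azimine to an alkyne.

The methoxymethyl member and the oxazol-2-yl member share one azimine, a chain of three nitrogen atoms. N1 and N3 each carry a methyl group and are joined by a double bond as drawn. N3 bears a formal positive charge. N5, bound to N3 by a single bond, bears a formal negative charge and carries the trifluoroacetyl group, a carbonyl carbon attached to a trifluoromethyl group. The second molecule in each member is a terminal alkyne: a triple bond joins C6, which carries a hydrogen atom, to C7. Two new bonds form, N1-C6 and N5-C7, and no bond breaks as drawn. N1-N3 drops to a single bond, and C6-C7 drops from a triple to a double bond. The one group that is changed stands on C7, an atom that gains a bond to N5. In the methoxymethyl member, C7 is attached to a methylene carbon, which leads through an oxygen atom to a methyl group. In the oxazol-2-yl member, C7 is attached to a ring of five atoms, at the ring carbon that lies between its oxygen and its nitrogen. Each product is a ring of five atoms, running N1, N3, N5, C7, C6, with its one double bond between C6 and C7.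

Two barriers that lie 1.0 kcal/mol or less apart count as too close to call; the barriers are told in electronic energy, in the gas phase; the geometries come from B3LYP-D3(BJ)/def2-SVP for both levels; either member's barrier starts from the separated molecules. At B3LYP-D3(BJ)/def2-SVP one finds a barrier of 3.5 kcal/mol for the methoxymethyl member and of 5.7 kcal/mol for the oxazol-2-yl member; between the two lies a gap of 2.2 kcal/mol, the methoxymethyl member being the lower. The methoxymethyl member comes to a barrier of 9.6 kcal/mol at B3LYP-D3(BJ)/def2-TZVP, the oxazol-2-yl member to one of 11.4 kcal/mol; the gap is 1.8 kcal/mol, and the lower barrier is the methoxymethyl member's. With the change of level the methoxymethyl member's barrier moves by +6.1 kcal/mol and the oxazol-2-yl member's by +5.7 kcal/mol; the gap between the two, counted as the oxazol-2-yl member's barrier less the methoxymethyl member's, changes from +2.2 kcal/mol to +1.8 kcal/mol, by 0.4 kcal/mol. For the 532 pairs counted in this class, which 359 reactions make up, a single barrier moves by a median of 5.1 kcal/mol, the gap of a pair by a median of 0.6 kcal/mol, signs left aside; eight of ten gaps keep within 1.4 kcal/mol; the order that is called at B3LYP-D3(BJ)/def2-SVP, in 355 pairs, stands at B3LYP-D3(BJ)/def2-TZVP in 311, is turned round in none and is too close to call in 44; the count holds this pair too. If a further pair of this class is in question, the gap at B3LYP-D3(BJ)/def2-TZVP is estimated as the gap at B3LYP-D3(BJ)/def2-SVP, plus or minus 1.4 kcal/mol in eight cases of ten; a barrier by itself moves by 5.1 kcal/mol in the median, at least twice as far as a gap (0.6 kcal/mol); these numbers leave aside how near either level comes to the truth. With 0.4 kcal/mol, the move of this pair's gap lies within the 1.4 kcal/mol that eight of ten keep; and the order stands: the lower barrier is the methoxymethyl member's at B3LYP-D3(BJ)/def2-SVP and at B3LYP-D3(BJ)/def2-TZVP.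

How often such an estimate holds was counted on some computed cases of the class; for further cases it may hold less often.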